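Bonds to make and break in `C/[N:5]=[C:1](\C)[CH-:6][N+:8]#[C:3]C(F)F>>C[n:5]1[c:1](C)[cH:6][n:8][c:3]1C(F)F`: C3-N5 is made, and the drawing has nothing to break.

As drawn, from left to right, this step is a ring closure of a C-imidoyl nitrile ylide to an imidazole.

Reading the reactant along its chain: N5, C1, C6, N8, C3, five heavy atoms in a row, with a carbon-nitrogen double bond at one end and a carbon-nitrogen triple bond at the other. The chain ends, N5 and C3, are the atoms that have to meet. N5 carries a methyl group, and C1 carries a second methyl group. C6 carries one hydrogen and the formal negative charge. N8 carries the formal positive charge. C3 carries the difluoromethyl group. The new bond C3-N5 closes a five-membered ring made of those same five atoms, and the product has no formal charges. N8 has only ring neighbours in the product, C6 and C3. Using one alternating drawing of the imidazole ring, C1-N5 drops to a single bond. In that drawing C6-C1 rises to a double bond, and C3-N8 drops from triple to double.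

As its zero a barrier has the reactant at its lowest located minimum; the level is B3LYP-D3(BJ)/def2-SVP throughout, and the kind of energy is electronic; nothing was optimised in a solvent model: the gas-phase geometries are kept, and the energy in such a model is computed on them as they are.

The barrier of this step is 2.4 kcal/mol in the gas phase, 3.2 kcal/mol in a conductor-like polarizable continuum model of toluene, a shift of +0.8 kcal/mol with the change of medium.

Among the steps counted for the class, 64 in all, eight of ten shifts lie from +0.2 kcal/mol to +0.8 kcal/mol, around a median of +0.5 kcal/mol; this step, itself counted, lies at the upper edge of that span.

With a further step of the class in view, the barrier in the gas phase plus 0.5 kcal/mol serves as the estimate of the one in the conductor-like model of toluene, plus or minus 0.3 kcal/mol, the farthest that the span runs from its median; the margin speaks of the shift alone and leaves open whether the continuum model is right; more than half of the median shift is margin here (0.3 kcal/mol of 0.5 kcal/mol): the direction carries to a further step, the size much less so.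

This step's barrier by the rule is 2.4 kcal/mol plus 0.5 kcal/mol, which is 2.9 kcal/mol; computed in the conductor-like model of toluene, the barrier is 3.2 kcal/mol, so that 0.3 kcal/mol lies between the two, inside the margin; had nothing been added, 0.8 kcal/mol would lie between the two.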